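The forecaster could see the two drawn structures, the list of bonds that change, and the method to be used. It could see no energy, no distance and no bond order. The reactant is `C#[C:5][C:4](=O)/[C:7](O)=[CH:6]/C`, an open chain with a ketone carbon C4 that carries the alkynyl carbon C5 on one side and the enol carbon C7 on the other. C7 bears the hydroxyl group and is doubly bonded to C6, which bears a methyl group. The product is `C#[C:5][C@:7]1(O)[C:4](=O)[C@H:6]1C`, a three-membered ring made of C7, C4 and C6, with the carbonyl group kept on C4. Between the two pictures C4-C6 forms and closes the ring, C4-C5 breaks, and C7-C5 forms, so the alkynyl group stands on C7 in the product. The reacting atoms C4, C5, C6 and C7 make up a ring of four atoms at the saddle point.

The forecaster reasoned that the hydroxyl group would push electron density through the double bond toward C4 and would help C6 to reach the carbonyl carbon. It thought that the same oxygen would steady positive character on C7 where the alkynyl group arrives. The forecaster argued that the alkynyl group should be a reasonable migrating group, since its triple bond could bridge two carbons. The forecaster judged that the product would lose the conjugation of ketone and enol and would lie well above the reactant, so the transition state should look like the product, with both new bonds fairly short. It expected a high barrier for three bonds that reorganise at once with no strong driving force. The forecaster pictured the shift of the alkynyl group as somewhat behind the ring closure, so the migrating carbon should sit a little farther from C7 than C6 from C4.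

The energies are electronic energies at B3LYP-D3/TZVP in the gas phase, each side as the set optimised it: the energies and the saddle point come from the RGD1 data set, which assigned the saddle point to this reaction with a trained classifier and reports no path followed from it at a DFT level. Ours are the bond orders (Wiberg, IAO basis) and the IAO charges, at B3LYP-D3(BJ)/def2-SVP on the set's geometries.

What does the saddle point look like? The calculation gives 1.85 Å for C7-C5 and 1.69 Å for C4-C6 and 1.59 Å for C4-C5 at the transition state. For the two new bonds, the bond order of C7-C5 at the transition state, 0.42, is smaller than that of C4-C6, 0.66. On how far each has come: C7-C5 has made 40% of its change in bond order at the transition state, and C4-C6 has made 67% of its change in bond order. For the breaking bond, C4-C5 has made 33% of its change in bond order. The former double bond of the enol appears as C7-C6 with a bond order of 1.04. Over the whole set, the three forming and breaking bonds have made 47% of their change in bond order on average. The charges put C7 with a charge of 0.25 e next to C6 with a charge of -0.14 e.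

Now the energies. The calculation gives a barrier above the reactant that comes to 97.3 kcal/mol. For the ring product against the open chain it gives a reaction energy of 35.8 kcal/mol. The way back to the open chain has a 61.5 kcal/mol reverse barrier above the product.

That leaves the verdicts, item by item. On the height of the climb: the blind forecast of 45.0 kcal/mol for the barrier lies 52.3 kcal/mol under the calculated value. On the bond to the migrating carbon: the blind forecast of 2.15 Å for C7-C5 at the transition state is 0.30 Å longer than the calculated value. On the ring-closing bond: the forecast of 1.95 Å for C4-C6 is 0.26 Å longer than the calculated value. On the place of the saddle point between the two sides: the blind forecast that the transition state would be late does not hold: the transition state is central.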